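Step to keep straight, reading the drawing first: `Fc1ccc([N:1]=[N+:5]=[N-:2])cc1.C[C:7](C)=[CH:3]CC#N>>C[C:7]1(C)[N:2]=[N:5][N:1](c2ccc(F)cc2)[C@@H:3]1CC#N`. N1 carries the fluorophenyl ring, with the fluorine para to it; N5 is the central azide nitrogen and N2 the bare terminal one. On the alkene, C7 carries two methyl groups, and C3 carries one hydrogen plus a methylene that leads to the cyano group. N1-C3 and N2-C7 are the two bonds that form. C3-C7 drops to a single bond, and N1-N5 drops to a single bond as well. The product is a five-membered ring that keeps one nitrogen-nitrogen double bond.

As drawn, from left to right, this step is a 1,3-dipolar cycloaddition of an azide to an alkene.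

The forecaster reasoned that nothing would activate the double bond, with no conjugation and no ring behind it. The forecaster thought the fluorine would change the azide very little. It argued that the linear azide would have to bend a long way. It expected the two methyl groups on C7 to get in the way of the forming N2-C7 bond. The forecaster concluded that the step would be slow. The forecaster reasoned that two new single bonds would replace one pi bond of the alkene and one of the azide. It thought the two methyl groups would help ring closure. It expected energy to be released overall.

So how high is the saddle point? Unless the sentence names something else, read every energy as electronic energy at ωB97M-V/def2-TZVP on geometries from B3LYP-D3(BJ)/def2-SVP in the gas phase and every barrier as measured from the separated molecules. The calculation gives a barrier of 19.9 kcal/mol at ωB97M-V/def2-TZVP//B3LYP-D3(BJ)/def2-SVP in the gas phase, in electronic energy, above the separated molecules. The blind forecast of 26.0 kcal/mol for the barrier in electronic energy above the separated molecules at ωB97M-V/def2-TZVP//B3LYP-D3(BJ)/def2-SVP in the gas phase proved 6.1 kcal/mol too high.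

Now the other kinds of energy. Zero-point energy is the vibrational energy a molecule keeps even at absolute zero. With it in the count, the same saddle point stands at a barrier of 20.8 kcal/mol at ωB97M-V/def2-TZVP//B3LYP-D3(BJ)/def2-SVP in the gas phase, in electronic energy with zero-point energy, above the separated molecules. Enthalpy comes next, at a barrier of 20.2 kcal/mol at ωB97M-V/def2-TZVP//B3LYP-D3(BJ)/def2-SVP in the gas phase, in enthalpy, above the separated molecules. Then free energy, the harmonic treatment first: the barrier, counted from the separated molecules, rises by 15.0 kcal/mol when free energy (harmonic, 1 atm) takes the place of electronic energy at B3LYP-D3(BJ)/def2-SVP in the gas phase. The value itself is a barrier of 34.9 kcal/mol at ωB97M-V/def2-TZVP//B3LYP-D3(BJ)/def2-SVP in the gas phase, in free energy (harmonic, 1 atm), above the separated molecules. The low modes treated after Grimme give a barrier of 35.4 kcal/mol at ωB97M-V/def2-TZVP//B3LYP-D3(BJ)/def2-SVP in the gas phase, in free energy (low modes after Grimme, 1 atm), above the separated molecules. The last switch is the standard state, with the harmonic treatment at a barrier of 33.0 kcal/mol at ωB97M-V/def2-TZVP//B3LYP-D3(BJ)/def2-SVP in the gas phase, in free energy (harmonic, 1 M), above the separated molecules. The low-mode treatment on that state stands at a barrier of 33.5 kcal/mol at ωB97M-V/def2-TZVP//B3LYP-D3(BJ)/def2-SVP in the gas phase, in free energy (low modes after Grimme, 1 M), above the separated molecules.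

Now where the step leads. The step has a reaction energy of -32.2 kcal/mol at ωB97M-V/def2-TZVP//B3LYP-D3(BJ)/def2-SVP in the gas phase, in electronic energy, between the separate, relaxed molecules of the two sides. The blind forecast of -20.0 kcal/mol for the reaction energy in electronic energy between the separate, relaxed molecules of the two sides at ωB97M-V/def2-TZVP//B3LYP-D3(BJ)/def2-SVP in the gas phase proved 12.2 kcal/mol too high. The path has a reaction energy of -25.2 kcal/mol at ωB97M-V/def2-TZVP//B3LYP-D3(BJ)/def2-SVP in the gas phase, in electronic energy, between the minima at the two ends of the path. The same path has a reaction energy of -20.2 kcal/mol at B3LYP-D3(BJ)/def2-SVP in the gas phase, in electronic energy, between the minima at the two ends of the path.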